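How high is the barrier this ring has to cross? We put the molecule on the board: `CC[N:4](CC)[C:2](=O)[N:1]1[CH2:7][CH2:8][N:5]([CH2:6][CH2:3]1)Cc1nc2n(nc(N)c2[N+](=O)[O-])c(c1)O`

No bond forms or breaks: this is a piperazine ring moving out of its chair. We read the moving part as the chain C7-C8-N5-C6-C3-N1, which walks around the ring and carries the torsions of both ethylene bridges. N1 and N5 stand opposite each other in the ring. N1 bears the carbonyl carbon C2, and C2 bears N4 with its ethyl groups, which makes a urea at that end. N5 bears a methylene arm that leads to a fused heteroaromatic unit with hydroxy, amino and nitro groups. Both geometries and energies were obtained with OrbMol v2, a neural network potential.

The forecaster, who saw only the drawing and the motion, took N1 and N5 as opposite ring atoms and reasoned that the flip was mainly a twisting of the bridges C3-C6 and C7-C8. In the chair, the forecaster pictured N5 as pyramidal, with its bulky arm equatorial and its lone pair axial, and N1 as almost flat, though the crowded urea with its diethylamino group at N4 seemed to twist the conjugation and leave N1 slightly pyramidal. The forecaster reasoned that a flattened N1 eased the torsional cost at that end of the ring, and that carbon-nitrogen bonds turned more easily than carbon-carbon bonds. The forecaster therefore expected a barrier a little below that of a simple saturated carbocycle, with eclipsing along C3-C6 and C7-C8 as the main penalty. For the end form, the forecaster chose a twist-boat over a true boat, which avoided a flagpole clash between the N5 arm and the N1 substituent, and allowed the urea only modest relief by rotation away from the hydrogens on C3 and C7. The forecaster treated the distant fused unit as mostly a spectator, with perhaps a slight attraction toward the urea in the folded form, and placed the end form clearly above the chair.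

Now we put the calculation beside that forecast. Counting starts at the first minimum, with gas-phase electronic energy. Along the path the ring crosses a 2.6 kcal/mol barrier. The path was traced from a single starting conformer. Our eye goes to the urea end of the ring. At the saddle point the twist about C2-N1 (zero when flat) comes to about 30°. The total of the bond angles around N1 goes from about 360° in the chair to 358° in the transition structure and to about 355° in the boat-like form. The potential aims to copy ωB97M-V in def2-TZVPD. From the chair the ring passes to a boat-like form. Counted from the start, the final form is 1.6 kcal/mol lower. The ring then faces a return barrier of 4.2 kcal/mol. The step ends short of the opposite chair, which was not calculated. We now hold the forecast against these numbers. On the barrier the forecaster said 9.8 kcal/mol, which is 7.2 kcal/mol too high. The forecast of 5.3 kcal/mol for end minus start was 6.9 kcal/mol too high.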